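Student: Which bonds change in this step, and what does its barrier look like?

Tutor: Take the drawing and read off what sits at the reacting atoms: `C[N-:2][N+:5]#[C:8]C(F)(F)F.CO[C@@H](C)[CH:3]=[O:4]>>CO[C@@H](C)[C@H:3]1[N:2](C)[N:5]=[C:8](C(F)(F)F)[O:4]1`. The step drawn here, read from left to right, is a 1,3-dipolar cycloaddition of a nitrile imine to a carbonyl group. In `C[N-:2][N+:5]#[C:8]C(F)(F)F` the chain runs C8, N5, N2. N2 bears a methyl group and the formal negative charge, N5 bears the formal positive charge and a triple bond to C8, and C8 carries a trifluoromethyl group. In `CO[C@@H](C)[CH:3]=[O:4]` C3 is an aldehyde carbon with one hydrogen and a double bond to O4. Next to C3 stands a stereocentre bearing a methoxy group, a methyl group and a hydrogen. Two bonds form: C8-O4 joins the end carbon of the chain to the carbonyl oxygen, and N2-C3 joins the end nitrogen to the carbonyl carbon. O4-C3 drops to a single bond, and C8-N5 is a double bond in the product as drawn. The product `CO[C@@H](C)[C@@H:3]1[O:4][C:8](C(F)(F)F)=[N:5][N:2]1C` is a neutral five-membered ring of C3, N2, N5, C8 and O4, and C3 is a new stereocentre, bonded to N2, O4, a hydrogen and the side chain.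

Barriers are heights above the separated molecules; the barriers told here are electronic energies, all at B3LYP-D3(BJ)/def2-SVP; every structure stays as optimised in the gas phase; a solvent model changes the energy alone. For this step the calculation gives a barrier of 3.5 kcal/mol in the gas phase and of 4.9 kcal/mol in a conductor-like polarizable continuum model of toluene; that makes a shift of +1.4 kcal/mol. Among the steps counted for the class, 54 in all, the shift of the barrier has +1.6 kcal/mol as its median and +1.0 kcal/mol to +2.1 kcal/mol as the span of eight in ten; this step belongs to those counted and lies within that span. If a further step of this class is in question, to get the barrier in the conductor-like model of toluene, add 1.6 kcal/mol to the one in the gas phase, plus or minus 0.6 kcal/mol, the farthest that the span runs from its median; what the margin covers is the shift's spread among the counted steps, not a model's error. Carried out on this step, the rule gives 3.5 kcal/mol plus 1.6 kcal/mol, that is 5.1 kcal/mol; computed in the conductor-like model of toluene, the barrier is 4.9 kcal/mol, and that leaves 0.2 kcal/mol, inside the margin; without the 1.6 kcal/mol of the rule the gap is 1.4 kcal/mol.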